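`CS[C:8]([O:5][C@H:4](CC=O)[CH2:6]C)=[S:9]`

C4 carries O5, a side chain that ends in an aldehyde, and the neighbouring C6. C6 bears a methyl group and H6. O5 is joined to C8, which also holds a methylthio group and the thiocarbonyl sulfur S9.

The reaction as drawn is `CS[C:8]([O:5][C@H:4](CC=O)[CH2:6]C)=[S:9]>>C/[CH:6]=[CH:4]/CC=O.CS[C:8](=[O:5])[SH:9]`.

As drawn, from left to right, this step is a Chugaev elimination.

The new bond H6-S9 forms, while H6-C6 and C4-O5 break. C6-C4 rises to a double bond, O5-C8 rises to a double bond and C8-S9 drops to a single bond. At the transition state the reacting atoms form a ring of six atoms.

What barrier would these changes cost? The forecaster reasoned that assembling the six-membered ring would take energy. It expected the partial breaking of the strong C4-O5 bond to add to that cost. It reasoned that a soft and weak base such as S9 would take up H6 late.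

Would the step release energy? The forecaster reasoned that exchanging a carbon-sulfur double bond for a carbon-oxygen double bond would bring a large gain. It expected the new carbon-carbon double bond and sulfur-hydrogen bond to roughly balance the lost carbon-hydrogen and carbon-oxygen bonds. The step should therefore release some energy.

How high is the barrier, then? Unless the sentence names something else, read every energy as electronic energy at ωB97M-V/def2-TZVP on geometries from B3LYP-D3(BJ)/def2-SVP in the gas phase and every barrier as measured from the reactant at its lowest located minimum. The calculation arrives at a barrier of 41.9 kcal/mol above the reactant at its lowest located minimum, in electronic energy at ωB97M-V/def2-TZVP//B3LYP-D3(BJ)/def2-SVP in the gas phase. Regarding this height, the blind forecast of 38.0 kcal/mol for the barrier in electronic energy above the reactant at its lowest located minimum at ωB97M-V/def2-TZVP//B3LYP-D3(BJ)/def2-SVP in the gas phase was 3.9 kcal/mol too low.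

What becomes of that number as the kind of energy changes? With zero-point energy the saddle point comes out at a barrier of 37.4 kcal/mol above the reactant at its lowest located minimum, in electronic energy with zero-point energy at ωB97M-V/def2-TZVP//B3LYP-D3(BJ)/def2-SVP in the gas phase. Enthalpy brings a barrier of 37.6 kcal/mol above the reactant at its lowest located minimum, in enthalpy at ωB97M-V/def2-TZVP//B3LYP-D3(BJ)/def2-SVP in the gas phase. Harmonic free energy comes to a barrier of 36.3 kcal/mol above the reactant at its lowest located minimum, in free energy (harmonic, 1 atm) at ωB97M-V/def2-TZVP//B3LYP-D3(BJ)/def2-SVP in the gas phase. On the molar standard state the same treatment yields a barrier of 36.3 kcal/mol above the reactant at its lowest located minimum, in free energy (harmonic, 1 M) at ωB97M-V/def2-TZVP//B3LYP-D3(BJ)/def2-SVP in the gas phase.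

The treatment of low modes after Grimme gives each vibration an entropy between that of a harmonic oscillator and that of a free rotor, closer to the rotor the softer the vibration, while zero-point energy and enthalpy stay harmonic. This treatment brings a barrier of 36.8 kcal/mol above the reactant at its lowest located minimum, in free energy (low modes after Grimme, 1 atm) at ωB97M-V/def2-TZVP//B3LYP-D3(BJ)/def2-SVP in the gas phase. Its molar counterpart is a barrier of 36.8 kcal/mol above the reactant at its lowest located minimum, in free energy (low modes after Grimme, 1 M) at ωB97M-V/def2-TZVP//B3LYP-D3(BJ)/def2-SVP in the gas phase.

Where does the step lead? The path closes with a 2.1 kcal/mol reaction energy between the minima at the two ends of the path, in electronic energy at ωB97M-V/def2-TZVP//B3LYP-D3(BJ)/def2-SVP in the gas phase. The calculation also returns a 0.7 kcal/mol reaction energy between the minima at the two ends of the path, in electronic energy at B3LYP-D3(BJ)/def2-SVP in the gas phase. Last comes a 13.2 kcal/mol reaction energy between the separate, relaxed molecules of the two sides, in electronic energy at ωB97M-V/def2-TZVP//B3LYP-D3(BJ)/def2-SVP in the gas phase. The blind forecast of -5.0 kcal/mol for the reaction energy in electronic energy between the separate, relaxed molecules of the two sides at ωB97M-V/def2-TZVP//B3LYP-D3(BJ)/def2-SVP in the gas phase was 18.2 kcal/mol too low.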